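A: Take `CC(C)/[N:6]=[C:8](\C)[N:3]=[N+:2]=[N-:1]>>CC(C)[n:6]1[c:8](C)[n:3][n:2][n:1]1`. The one bond to make is N6-N1, and no bond has to break outright. N6-C8 is drawn double on the left and stands in the ring on the right. C8-N3 is drawn single on the left and gains double-bond character.

B: What carries the substituents?

A: The isopropyl group stands on N6 and the methyl group on C8. The product, `Cc1nnnn1C(C)C`, has a ring of five atoms.

As drawn, from left to right, this step is an azide-tetrazole ring closure.

B: Three things are open, then. How high is the saddle point on the way to that ring? Does its height depend on the kind of energy quoted? And does it depend on the level applied to the same geometries?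

A: Start with the convention. Unless something else is named, an energy here is an electronic energy at ωB97M-V/def2-TZVP on geometries from B3LYP-D3(BJ)/def2-SVP in the gas phase, and a barrier is counted from the reactant at its lowest located minimum. On that footing, the calculation finds a barrier in electronic energy above the reactant at its lowest located minimum at ωB97M-V/def2-TZVP//B3LYP-D3(BJ)/def2-SVP in the gas phase that comes to 13.7 kcal/mol.

B: That is the bare electronic energy. What does zero-point energy do to it?

A: Zero-point energy is the vibrational energy that a molecule keeps even in its lowest vibrational state. Including it, the step has a barrier in electronic energy with zero-point energy above the reactant at its lowest located minimum at ωB97M-V/def2-TZVP//B3LYP-D3(BJ)/def2-SVP in the gas phase that comes to 13.2 kcal/mol. Going from electronic energy to electronic energy with zero-point energy at B3LYP-D3(BJ)/def2-SVP in the gas phase moves the barrier, counted from the reactant at its lowest located minimum, by 0.5 kcal/mol, which counts as about the same.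

B: And the enthalpy?

A: For enthalpy the step shows a barrier in enthalpy above the reactant at its lowest located minimum at ωB97M-V/def2-TZVP//B3LYP-D3(BJ)/def2-SVP in the gas phase that comes to 12.7 kcal/mol. Going from electronic energy to enthalpy at B3LYP-D3(BJ)/def2-SVP in the gas phase moves the barrier, counted from the reactant at its lowest located minimum, by 1.0 kcal/mol, which counts as about the same.

B: Now free energy, with the harmonic treatment.

A: That treatment yields a barrier in free energy (harmonic, 1 atm) above the reactant at its lowest located minimum at ωB97M-V/def2-TZVP//B3LYP-D3(BJ)/def2-SVP in the gas phase that comes to 13.7 kcal/mol. Going from electronic energy to free energy (harmonic, 1 atm) at B3LYP-D3(BJ)/def2-SVP in the gas phase moves the barrier, counted from the reactant at its lowest located minimum, by 0.0 kcal/mol, which counts as about the same.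

B: What about the low modes?

A: Their treatment yields a barrier in free energy (low modes after Grimme, 1 atm) above the reactant at its lowest located minimum at ωB97M-V/def2-TZVP//B3LYP-D3(BJ)/def2-SVP in the gas phase that comes to 13.7 kcal/mol.

B: And the standard state?

A: The harmonic treatment now yields a barrier in free energy (harmonic, 1 M) above the reactant at its lowest located minimum at ωB97M-V/def2-TZVP//B3LYP-D3(BJ)/def2-SVP in the gas phase that comes to 13.7 kcal/mol. The low-mode treatment yields a barrier in free energy (low modes after Grimme, 1 M) above the reactant at its lowest located minimum at ωB97M-V/def2-TZVP//B3LYP-D3(BJ)/def2-SVP in the gas phase that comes to 13.7 kcal/mol.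

B: Keep the geometries and change the level. What comes out?

A: With the saddle point and the minima on both sides kept as optimised at B3LYP-D3(BJ)/def2-SVP, the barrier in electronic energy above the reactant at its lowest located minimum in the gas phase comes to 13.2 kcal/mol at B3LYP-D3(BJ)/def2-SVP, 13.7 kcal/mol at PBE0-D3(BJ)/def2-SVP, 13.8 kcal/mol at PBE0-D3(BJ)/def2-TZVP, 14.1 kcal/mol at ωB97X-D/6-311+G(d,p) and 13.7 kcal/mol at ωB97M-V/def2-TZVP.

B: How does each compare with the level of the geometries?

A: Set against B3LYP-D3(BJ)/def2-SVP, PBE0-D3(BJ)/def2-SVP//B3LYP-D3(BJ)/def2-SVP moves the barrier, counted from the reactant at its lowest located minimum, by 0.5 kcal/mol, which counts as about the same, both in electronic energy in the gas phase. Set against B3LYP-D3(BJ)/def2-SVP, PBE0-D3(BJ)/def2-TZVP//B3LYP-D3(BJ)/def2-SVP moves the barrier, counted from the reactant at its lowest located minimum, by 0.6 kcal/mol, which counts as about the same, both in electronic energy in the gas phase. Set against B3LYP-D3(BJ)/def2-SVP, ωB97X-D/6-311+G(d,p)//B3LYP-D3(BJ)/def2-SVP moves the barrier, counted from the reactant at its lowest located minimum, by 0.9 kcal/mol, which counts as about the same, both in electronic energy in the gas phase.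

B: Where does the step lead?

A: The step shows a -17.6 kcal/mol reaction energy in electronic energy between the minima at the two ends of the path at B3LYP-D3(BJ)/def2-SVP in the gas phase. The path brings a -23.2 kcal/mol reaction energy in electronic energy between the minima at the two ends of the path at ωB97M-V/def2-TZVP//B3LYP-D3(BJ)/def2-SVP in the gas phase.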